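`C[Se@@:6]([CH2:5][C:2](c1ccccc1F)=[CH2:9])=[O:1]`

Se6 carries a methyl group, a doubly bonded oxygen, O1, and the methylene carbon C5, and next door to C5 sits C2, which bears a fluorophenyl ring and the terminal methylene C9: `C[Se@@:6]([CH2:5][C:2](c1ccccc1F)=[CH2:9])=[O:1]>>C[Se:6][O:1][CH2:9][C:2](c1ccccc1F)=[CH2:5]`. The step drawn here, read from left to right, is a [2,3]-sigmatropic rearrangement of an allylic sulfoxide or selenoxide (the Mislow-Evans type).

Reactant: a neutral selenoxide with one carbon substituent of the allyl type, its double bond lying between C2 and C9. The fluorine stands on the ring carbon adjacent to the one bonded to C2. Se6 is drawn as a stereocentre here, and the product is drawn with no stereocentre at selenium. Product: an open-chain molecule in which O1 bridges Se6 and C9, with C5 as the new terminal methylene on C2. C9-O1 forms, joining the oxygen to the far end of the alkene. C5-Se6 breaks. C2-C5 rises to a double bond. C9-C2 drops to a single bond, and Se6-O1 drops to a single bond as well. At the saddle point, Se6, O1, C9, C2 and C5 form a ring of five atoms.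

The level is B3LYP-D3(BJ)/def2-SVP throughout, and the kind of energy is electronic; no structure was relaxed in a solvent model: each such model acts on the gas-phase geometries as they are; a barrier is counted from the reactant at its lowest located minimum. This step has a barrier of 11.2 kcal/mol in the gas phase and one of 13.3 kcal/mol in a conductor-like polarizable continuum model of acetonitrile; the shift with the change of medium is +2.1 kcal/mol. In the class as counted, 157 steps, the median of the shifts is +2.8 kcal/mol, and +1.9 kcal/mol to +3.4 kcal/mol is the span of eight in ten; this step, itself counted, lies within that span. With a further step of the class in view, add 2.8 kcal/mol to the value in the gas phase, and the result estimates that step's barrier in the conductor-like model of acetonitrile, in most cases within 0.9 kcal/mol (so far does the span reach from its median); the margin speaks of the shift alone and leaves open whether the continuum model is right. For the step at hand, 11.2 kcal/mol plus 2.8 kcal/mol gives 14.0 kcal/mol; computed in the conductor-like model of acetonitrile, the barrier is 13.3 kcal/mol; the two lie 0.7 kcal/mol apart, inside the margin; had nothing been added, 2.1 kcal/mol would lie between the two.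

How often such an estimate holds was counted on some computed cases of the class; for further cases it may hold less often.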